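The forecaster had the two drawn structures, the list of bonds that change, and the method to be used. It had no energy, no distance and no optimised geometry. The starting material is `C[C:8]1=[CH:7][C:5](=O)[C@H:9](C)C1`, a five-membered ring holding a ketone next to a double bond, with one methyl group on C8 and another on C9. The product is `C[C@@H]1C[C@@]1(C)C=C=O`, a three-membered ring that carries a ketene side chain. With the labels on, the step reads `C[C:8]1=[CH:7][C:5](=O)[C@H:9](C)C1>>C[C@@:8]1([CH:7]=[C:5]=O)C[C@H:9]1C`. C9 is the saturated ring carbon beside the carbonyl carbon C5. The C9-C5 bond breaks, and the C9-C8 bond forms. As drawn, C5-C7 rises to a double bond, and C8-C7 drops to a single bond. The reacting atoms C5, C7, C8 and C9 make up a ring of four atoms at the saddle point.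

From these drawings the forecaster reasoned that C9 walks from one end of the C5-C7-C8 unit to the other. It thought of the step as the reverse of a ring expansion that should itself be easy. The forecaster judged that going from the five-membered enone to a small ring with a ketene would cost a good deal of energy. A product lying that high should, in the forecaster's view, pull the transition state toward itself, so the forecaster expected a late one. The forecaster pictured C9 bridging C5 and C8, with the old bond expected to be largely gone and the new one expected to be fairly well developed. Of the two distances, the breaking bond should be the longer. For the barrier, the forecaster assumed an easy return from the product side, and it reasoned that the forward climb would be that return plus the energy cost of the reaction.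

Geometry comes before energy. In the starting ring the optimised structure has a C9-C5 distance of 1.54 Å at the reactant end of the path. At the saddle point the calculation finds a C9-C5 distance of 2.19 Å at the transition state. On that distance, the forecast of 2.25 Å for C9-C5 is 0.06 Å longer than the calculated value and counts as a hit. The bond being made shows a C9-C8 distance of 2.02 Å, against a C9-C8 distance of 1.52 Å at the product end of the path. The blind forecast of 2.05 Å for C9-C8 at the transition state is 0.03 Å longer than the calculated value and counts as a hit. Set side by side, C9-C5 at the transition state, 2.19 Å, is longer than C9-C8, 2.02 Å. The saddle point has a single imaginary frequency of 674i cm-1, and C9-C5 makes up 62% of the stretching of the two forming and breaking bonds in the imaginary mode.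

How far have the bonds come at that point? A word on the bookkeeping: the bond orders are of Wiberg's kind, in the IAO basis and the charges are IAO charges, at B3LYP-D3(BJ)/def2-SVP. The migrating carbon keeps a C9-C5 bond order of 0.32 at the transition state and has a C9-C8 bond order of 0.46. In terms of progress, C9-C5 has covered 66% of the way to its product bond order, while C9-C8 has covered 48% of the way to its product bond order. The chain between them shows a C5-C7 bond order of 1.52 and a C8-C7 bond order of 1.17. On average the two forming and breaking bonds stand at 57% of their change in bond order. As for the course of the path, along the path the bonds change in one stage. Regarding the place of the saddle point between the two ends, the blind forecast that the transition state would be late does not hold: the transition state is central.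

Now the energies, with the convention stated once: unless something else is named, an energy here is an electronic energy at ωB97M-V/def2-TZVP on geometries from B3LYP-D3(BJ)/def2-SVP in the gas phase, and a barrier is counted from the minimum at the reactant end of the path. The ketene product comes with a 35.2 kcal/mol reaction energy in electronic energy between the minima at the two ends of the path at ωB97M-V/def2-TZVP//B3LYP-D3(BJ)/def2-SVP in the gas phase. For the climb, the geometry method itself gives an 80.9 kcal/mol barrier in electronic energy above the minimum at the reactant end of the path at B3LYP-D3(BJ)/def2-SVP in the gas phase. A second functional yields an 82.7 kcal/mol barrier in electronic energy above the minimum at the reactant end of the path at M06-2X/def2-TZVP//B3LYP-D3(BJ)/def2-SVP in the gas phase. The reference method arrives at an 84.0 kcal/mol barrier in electronic energy above the minimum at the reactant end of the path at ωB97M-V/def2-TZVP//B3LYP-D3(BJ)/def2-SVP in the gas phase. Against this last figure, the blind forecast of 56.0 kcal/mol for the barrier in electronic energy above the minimum at the reactant end of the path at ωB97M-V/def2-TZVP//B3LYP-D3(BJ)/def2-SVP in the gas phase lies 28.0 kcal/mol under the calculated value.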